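`Clc1ccc([CH:6]=[N+:1]=[N-:5])cc1.FC(F)[C:9]#[CH:4]`

C6-C4 and N5-C9 are the bonds to make, and no bond is broken outright in the reaction as drawn: `Clc1ccc([CH:6]=[N+:1]=[N-:5])cc1.FC(F)[C:9]#[CH:4]>>FC(F)[C:9]1=[CH:4][C@@H:6](c2ccc(Cl)cc2)[N:1]=[N:5]1`. The step drawn here, read from left to right, is a 1,3-dipolar cycloaddition of a diazo compound to an alkyne.

On the left stands the diazo compound `[N-:5]=[N+:1]=[CH:6]c1ccc(Cl)cc1`, a benzene ring with a chlorine para to a one-carbon side chain. That side-chain carbon is C6, which carries one hydrogen and is double-bonded to N1, and N1 is double-bonded to the end nitrogen, N5. N1 bears a formal positive charge and N5 a formal negative charge. The partner is the alkyne `[CH:4]#[C:9]C(F)F`, a chain of three carbons. C4 is the terminal alkyne carbon and carries one hydrogen, while C9 is the inner alkyne carbon and carries the difluoromethyl group.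

On the right stands a single molecule, `FC(F)[C:9]1=[CH:4][C@@H:6](c2ccc(Cl)cc2)[N:1]=[N:5]1`, with a five-membered ring made of C9, C4, C6, N1 and N5 and no formal charges. The new C6-C4 bond links the diazo carbon to the alkyne carbon with the hydrogen. The new N5-C9 bond links the end nitrogen to the alkyne carbon with the difluoromethyl group. C6-N1 drops to a single bond. The C4-C9 triple bond of the alkyne becomes a double bond in the ring. C6 has four single bonds in the product, to C4, N1, its hydrogen and the para-chlorophenyl ring, and it is drawn as a stereocentre with one configuration.

Only the level of the energy changes: the geometries are those of B3LYP-D3(BJ)/def2-SVP; reaction energies are differences between the separate, relaxed molecules of the two sides; all energies are electronic energies in the gas phase. From B3LYP/def2-SVP to B3LYP-D3(BJ)/def2-SVP this step's reaction energy goes from -46.2 kcal/mol to -52.2 kcal/mol: a shift of -6.0 kcal/mol. In this class, with 479 steps counted, the shift has a median of -7.3 kcal/mol, eight of ten from -9.5 kcal/mol to -5.5 kcal/mol; among those counted, this step lies inside that span. As to a further step of the class, take 7.3 kcal/mol off its reaction energy at B3LYP/def2-SVP to estimate the one at B3LYP-D3(BJ)/def2-SVP, give or take 2.2 kcal/mol, as far as that span reaches from the median; it is the shift's spread that the margin measures: how near either level comes to the true value is another matter. For this step the rule yields -46.2 kcal/mol less 7.3 kcal/mol, that is -53.5 kcal/mol, where B3LYP-D3(BJ)/def2-SVP gives -52.2 kcal/mol; 1.3 kcal/mol apart, inside the margin.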